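Student: What happens when this alkyne meets the ring, and how high is the climb?

Tutor: How far have the bonds that change actually come by the time the system reaches its transition state? Start from the drawing: `COC(=O)O[c:2]1nc[cH:8][n:7][n:4]1.Fc1ccccc1[C:1]#[CH:3]>>COC(=O)O[c:2]1nc[cH:8][c:1](-c2ccccc2F)[cH:3]1.[N:7]#[N:4]`. Here partner A is `COC(=O)O[c:2]1nc[cH:8][n:7][n:4]1`, which bears C2, N4, N7 and C8, and partner B is `[CH:3]#[C:1]c1ccccc1F`, which bears C1 and C3. As drawn, from left to right, this step is a Diels-Alder reaction of a triazine or pyridazine with an alkyne in which dinitrogen leaves in the same kinetic step. From the saddle point the path followed at this level leads down to the aromatic ring and dinitrogen and passes the bicyclic adduct's geometry without stopping at a minimum.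

Now read the structures. In partner A, C2 carries the methyl carbonate group through oxygen and is bonded to N4, while N4 is bonded to N7 and N7 to C8. In partner B, C1 carries the fluorophenyl group and C3 carries a hydrogen. Two bonds form, C2-C3 and C8-C1. Two bonds break, C2-N4 and N7-C8, and that releases the N4-N7 unit as dinitrogen. So the open questions are these: do the ring bonds stretch while the new bonds close, and does either new bond carry the motion?

The saddle point has 2.06 Å for C2-C3 and 2.26 Å for C8-C1 and 1.39 Å for C2-N4 and 1.38 Å for N7-C8 at the transition state. The path starts from C2-N4 at 1.33 Å at the reactant end of the path and N7-C8 at 1.33 Å. To put progress on a scale, note that the charges are IAO charges and the bond orders are of Wiberg's kind, in the IAO basis, at B3LYP-D3(BJ)/def2-SVP. On average the four forming and breaking bonds stand at 21% of their change in bond order at the transition state, and the transition state is early. Taking the new bonds one at a time, C2-C3 stands at 29% of its change in bond order at the transition state, and C8-C1 stands at 21% of its change in bond order. For the sequence, along the path C2-N4 lags behind C2-C3, and along the path C8-C1 changes before N7-C8. The path runs in two stages through a single transition state, with no minimum between them.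

What moves in the saddle point's motion? The structure has a single imaginary frequency of 526i cm-1. C2-C3 makes up 59% of the stretching of the four forming and breaking bonds in the imaginary mode, and C8-C1 makes up 38% of the stretching of the four forming and breaking bonds in the imaginary mode.

Which partner gives electrons? Partner B has given up 0.07 e of charge at the transition state, and partner A has taken up 0.07 e of charge at the transition state. Among the frontier orbitals, the gap from the HOMO of partner B to the LUMO of partner A at B3LYP-D3(BJ)/def2-SVP, 4.2 eV, is smaller than the gap from the HOMO of partner A to the LUMO of partner B at B3LYP-D3(BJ)/def2-SVP, 5.6 eV.

Now for the energies, where energies are given in electronic energy at ωB97M-V/def2-TZVP//B3LYP-D3(BJ)/def2-SVP in the gas phase and a barrier is counted from the complex of the two partners, unless something else is named. What does it cost to bend each partner into shape? The answer comes partner by partner: the electronic distortion energy of partner B at B3LYP-D3(BJ)/def2-SVP in the gas phase, 12.6 kcal/mol, is smaller than that of partner A, 24.6 kcal/mol. Between them the calculation finds an electronic interaction energy of -18.6 kcal/mol between the two distorted partners at the transition state at B3LYP-D3(BJ)/def2-SVP in the gas phase.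

How high is the barrier? The calculation gives a 30.3 kcal/mol barrier above the complex of the two partners, in electronic energy at ωB97M-V/def2-TZVP//B3LYP-D3(BJ)/def2-SVP in the gas phase. And where does the reaction end? It closes with a reaction energy that comes to -97.3 kcal/mol between the minima at the two ends of the path, in electronic energy at ωB97M-V/def2-TZVP//B3LYP-D3(BJ)/def2-SVP in the gas phase.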